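Let us start with what the forecaster could see: the two structures, the bonds that change, the level and the medium. What it could not see was any computed number. We draw the same thing on the board: `O=C1CC[N+:8](=[CH2:1])[N-:2]1.CC(C)O[CH:4]=[CH2:6]>>CC(C)O[C@@H:4]1[CH2:1][N:8]2CCC(=O)[N:2]2[CH2:6]1`. As drawn, from left to right, this step is a 1,3-dipolar cycloaddition of an azomethine imine to an alkene. Partner A is `[CH2:1]=[N+:8]1CCC(=O)[N-:2]1`, which bears C1, N2 and N8, and partner B is `[CH2:6]=[CH:4]OC(C)C`, which bears C4 and C6.

Let us read the drawing slowly. Partner A is a five-membered ring holding a carbonyl group. N8 carries the formal positive charge and the double bond to the methylene carbon C1, while N2 carries the formal negative charge and is bonded to the carbonyl carbon. In partner B, C4 bears the isopropoxy group and is doubly bonded to the terminal carbon C6. Two bonds form, C1-C4 and N2-C6, and C1-N8 and C4-C6 each drop to a single bond. In the product, C1 is bonded to both C4 and N8, C6 is bonded to both C4 and N2, and N8 and N2 stay bonded to each other. The formal charges are gone from the drawing, and the carbonyl group is untouched.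

Three questions go on the board: how high is the barrier, how long are the two forming bonds at the transition state, and how far has the step come there?

The forecaster reasoned that the oxygen on C4 would push density onto C6. It reasoned that C1 should be strongly electrophilic as an iminium carbon. The forecaster expected the contact at C1 to be the most polarized one, and it reasoned that C1-C4 would be the more advanced bond at the transition state. N2-C6 would therefore stay the longer of the two. The forecaster argued that an activated alkene and a reactive iminium dipole should keep the barrier above the complex of the two partners down. It concluded that the transition state should lie early, with both forming bonds still long.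

Now we open the calculation. The path runs in one stage. We need energies at this point, and here the level is ωB97M-V/def2-TZVP//B3LYP-D3(BJ)/def2-SVP in the gas phase, energies are told in electronic energy and a barrier is measured from the complex of the two partners, save where something else is named. For the step as a whole we write down a reaction energy of -33.1 kcal/mol between the minima at the two ends of the path, in electronic energy at ωB97M-V/def2-TZVP//B3LYP-D3(BJ)/def2-SVP in the gas phase. The saddle point itself comes out at a barrier of 22.7 kcal/mol above the complex of the two partners, in electronic energy at ωB97M-V/def2-TZVP//B3LYP-D3(BJ)/def2-SVP in the gas phase. The blind forecast of 12.0 kcal/mol for the barrier in electronic energy above the complex of the two partners at ωB97M-V/def2-TZVP//B3LYP-D3(BJ)/def2-SVP in the gas phase proved 10.7 kcal/mol too low.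

Which pairing of the two partners' orbitals has the narrower gap? Partner A has the HOMO of partner A at -6.2 eV at B3LYP-D3(BJ)/def2-SVP and the LUMO of partner A at -1.7 eV at B3LYP-D3(BJ)/def2-SVP. Partner B has the HOMO of partner B at -6.1 eV at B3LYP-D3(BJ)/def2-SVP and the LUMO of partner B at 0.8 eV at B3LYP-D3(BJ)/def2-SVP. The gap from the HOMO of partner B to the LUMO of partner A at B3LYP-D3(BJ)/def2-SVP, 4.4 eV, is smaller than the gap from the HOMO of partner A to the LUMO of partner B at B3LYP-D3(BJ)/def2-SVP, 7.0 eV.

Now the geometry of the saddle point, one contact at a time. The optimised structure has C1-C4 measuring 2.11 Å at the transition state. The forecast of 2.18 Å for C1-C4 proved 0.07 Å too long, which counts as a hit. For the nitrogen-carbon contact, the same structure has N2-C6 measuring 2.24 Å. The forecast of 2.48 Å for N2-C6 proved 0.24 Å too long. For scale, we set beside these C1-C4 measuring 1.54 Å at the product end of the path and N2-C6 measuring 1.45 Å.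

Lengths are one ruler, and bonding is another. By bond order is meant the Wiberg bond order in the IAO basis, by charge the IAO charge, at B3LYP-D3(BJ)/def2-SVP. The forming bonds appear as C1-C4 with a bond order of 0.42 at the transition state and N2-C6 with a bond order of 0.32. The same structure shows C1-N8 with a bond order of 1.34 and C4-C6 with a bond order of 1.49 for the two bonds drawn double in the partners.

Let us also write the charges on the four atoms that meet, each atom in its own pair. For the methylene carbon of partner A we note -0.23 e on C1 at the reactant end of the path and -0.16 e on C1 at the transition state. Its nitrogen partner in the dipole has -0.35 e on N2 at the reactant end of the path and -0.29 e on N2 at the transition state. On partner B the oxygen-bearing carbon has 0.07 e on C4 at the reactant end of the path and 0.02 e on C4 at the transition state. The terminal carbon has -0.38 e on C6 at the reactant end of the path and -0.27 e on C6 at the transition state.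

That leaves the last question on the board: how far has the step come at the saddle point? C1-C4 has covered 43% of the way to its product bond order, and N2-C6 has covered 32% of the way to its product bond order. On average the two forming bonds stand at 38% of their change in bond order. The blind forecast that the transition state would be early holds: the transition state is early.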